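Let us begin with what the forecaster could see: the structures, the bonds that change, the level and the medium. It saw no number of the calculation.

Here is the drawing we share with it: `COC(=O)[CH:1]=[N+:4]=[N-:2].CCC[C:7]#[C:9]C>>CCC[C:7]1=[C:9](C)[C@H:1](C(=O)OC)[N:4]=[N:2]1`. The step drawn here, read from left to right, is a 1,3-dipolar cycloaddition of a diazo compound to an alkyne. Partner A is `COC(=O)[CH:1]=[N+:4]=[N-:2]`, which bears C1, N2 and N4, and partner B is `C[C:9]#[C:7]CCC`, which bears C7 and C9.

Let us read the drawing slowly. The ester group sits on C1, which also carries one hydrogen and is bonded to N4. N4 is the middle atom of the chain, and N2 is its end. On the alkyne, C7 carries the propyl group and C9 the methyl group. Two bonds form, C1-C9 and N2-C7, so a ring of five atoms closes: C1, C9, C7, N2 and N4. In that ring C1-N4 drops to a single bond, and the triple bond of partner B is drawn double.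

What would someone with only this drawing say? The forecaster reasoned that C1 should be the nucleophilic end of the dipole and N2 the electrophilic end. It expected a slow reaction, with an orbital gap that would be large because neither partner should be strongly polarized toward the other. It thought that the alkyne would also have to bend two substituents out of line. The forecaster expected a further cost from the tightening of the complex to the transition state, where rotational and translational freedom would be lost. It guessed a number for the barrier from these considerations.

The forecaster expected the carbon-carbon bond to form ahead of the nitrogen-carbon bond. It reasoned that the nucleophilic carbon of the dipole should attack first. It guessed a distance for C1-C9 and a longer one for N2-C7. The forecaster judged that both distances would stay well above the final bond lengths. The forecaster concluded from the height of its barrier that the transition state would be central.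

Now we turn to the calculation. The level is ωB97M-V/def2-TZVP//B3LYP-D3(BJ)/def2-SVP in the gas phase, the energies are given in free energy (low modes after Grimme, 1 M) and a barrier is counted from the complex of the two partners, unless something else is named. The path has a single stage, and its transition state carries a single imaginary frequency of 463i cm-1. The climb to that transition state comes out as a barrier of 28.7 kcal/mol at ωB97M-V/def2-TZVP//B3LYP-D3(BJ)/def2-SVP in the gas phase, in free energy (low modes after Grimme, 1 M), above the complex of the two partners. The blind forecast of 27.0 kcal/mol for the barrier in free energy (low modes after Grimme, 1 M) above the complex of the two partners at ωB97M-V/def2-TZVP//B3LYP-D3(BJ)/def2-SVP in the gas phase came out 1.7 kcal/mol too low, which counts as a hit. Next comes a reaction energy of -37.4 kcal/mol at ωB97M-V/def2-TZVP//B3LYP-D3(BJ)/def2-SVP in the gas phase, in free energy (low modes after Grimme, 1 M), between the minima at the two ends of the path.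

We can also look at the frontier orbitals of the two partners. The calculation places the HOMO of partner B at -6.7 eV at B3LYP-D3(BJ)/def2-SVP and the LUMO of partner A at -2.0 eV at B3LYP-D3(BJ)/def2-SVP. The gap from the HOMO of partner A to the LUMO of partner B at B3LYP-D3(BJ)/def2-SVP, 8.0 eV, is larger than the gap from the HOMO of partner B to the LUMO of partner A at B3LYP-D3(BJ)/def2-SVP, 4.7 eV.

At the board we now draw the transition state itself. The optimised structure has C1-C9 measuring 2.27 Å at the transition state. The forecast of 2.20 Å for C1-C9 came out 0.07 Å too short, which counts as a hit. The other new bond appears with N2-C7 measuring 2.22 Å. The forecast of 2.55 Å for N2-C7 came out 0.33 Å too long. The product has C1-C9 measuring 1.50 Å at the product end of the path and N2-C7 measuring 1.43 Å. We also watch the motion across the barrier. Of the stretching of the two forming bonds in the imaginary mode, C1-C9 makes up 57%.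

We come to the bonding. The bond orders are of Wiberg's kind, in the IAO basis and the charges are IAO charges, at B3LYP-D3(BJ)/def2-SVP. The bond order of C1-C9 at the transition state, 0.29, and that of N2-C7, 0.30, are about the same. Within the partners the computed structure shows a bond order of 1.24 for C1-N4 at the transition state, a bond order of 2.45 for C9-C7 and a bond order of 2.28 for N4-N2. The partners hold a net charge of 0.01 e on partner A at the transition state and a net charge of -0.01 e on partner B at the transition state. C1-C9 stands at 29% of its change in bond order at the transition state, and N2-C7 stands at 28% of its change in bond order. The two forming bonds have made 28% of their change in bond order on average, with a synchronicity of 0.97 at the transition state. As to the position of the transition state on the path, the blind forecast that the transition state would be central does not hold: this is an early transition state.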